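On our board stand `[H]/N=[CH:8]/[C:1](=C)[C:5](C)=O>>C[CH:5]=O.C=[C:1]=[C:8]=N`, the first reaction, and `C=[C:2]([C:6](=O)O)[C:11](=O)[C:10](=C)C>>C=[C:10](C)[C:6](=O)O.C=[C:2]=[C:11]=O`, the second reaction.

We take the labels of the first reaction one at a time. C8 is the imine carbon: it has a double bond to nitrogen, a hydrogen of its own, and a single bond along the chain to C1. That hydrogen is H8, named after the carbon it starts on. The nitrogen at the imine end bears a hydrogen too, with no label on it. C1 is an alkene carbon: it has a double bond out to a methylene end and two single bonds, one to C8 and one to C5. C5 is a ketone carbon, with a double bond to oxygen and a methyl group. The chain therefore reads imine carbon, alkene carbon, ketone carbon, with C1 at the branch point in the middle.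

Now the labels of the second reaction. C2 is an alkene carbon with a methylene end, and its two single bonds run to C6 and to C11. C6 is the carbon of a carboxylic acid group, with its double-bonded oxygen and its hydroxyl. C11 is a ketone carbon, and it links C2 to C10. C10 is another alkene carbon, with a methylene end of its own and a methyl group. The molecule is a ketone flanked by two alkene carbons, one of them bearing the acid group and the other the methyl group. We can call it the keto acid.

What changes in the imine? C8-H8 breaks and C5-H8 forms: the hydrogen crosses from the imine carbon to the ketone carbon. C5-C1 breaks as well, and the ketone carbon parts from the chain. C1-C8 rises to a double bond. The atoms H8, C8, C1 and C5 form a ring of four reacting atoms at the transition state. Two molecules leave. C5 now bears its oxygen, its methyl group and the former H8: it is the aldehyde carbon of acetaldehyde, `CC=O`. The other fragment is `C=[C:1]=[C:8]=N`, a chain of cumulated double bonds: the methylene end, then C1, then C8, then the nitrogen with its hydrogen. At the start C8 bore a hydrogen and C1 bore a ketone arm; at the end neither has anything but its two neighbours in the chain.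

The second reaction has the same count of four changing bonds, with carbon in every place. C6-C10 forms and C6-C2 breaks: the acid carbon moves from one alkene carbon to the other. C11-C10 breaks too, and the ketone carbon parts from the side with the methyl group. C11-C2 rises to a double bond. The atoms C6, C2, C11 and C10 form a ring of four reacting atoms at the transition state. Two molecules leave here too. One is `C=[C:10](C)[C:6](=O)O`, methacrylic acid: C10, with its methylene end and methyl group, now carries the acid group through C6. The other is `C=[C:2]=[C:11]=O`, again a chain of cumulated double bonds: the methylene end, then C2, then C11, then the oxygen that C11 had from the start.

Read across, the two drawings have a common outline. Each starts from an open chain with an alkene carbon at a branch point, and each ends with a methylene end at the head of a cumulated chain. Each also sends one unit across a ring of four reacting atoms. The units are where the drawings part. In the imine the travelling unit is a lone hydrogen, H8. In the keto acid it is a whole acid group, attached through C6, and the atoms that change their bonds there are all carbon. The heteroatoms part them as well: nitrogen and one oxygen in the imine, three oxygens and no nitrogen in the keto acid. In the imine the ketone carbon C5 leaves in the aldehyde. In the keto acid the ketone carbon C11 stays in the cumulated chain.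

Counting hydrogens off the drawings is worth doing now. The imine has seven bonds to hydrogen: three in the methyl group, two at the methylene end, H8 on C8, and one on the nitrogen. The keto acid has eight: three in the methyl group on C10, two at each of the two methylene ends, and one on the acid oxygen.

Side by side on the board, in the first reaction a hydrogen is among the atoms whose bonds form or break, in the second reaction none is; both start from one molecule and end as more than one; the two are paired because their electronic barriers lie within 5.0 kcal/mol, their heavy atoms within three, they share no molecule and are not of one class.

All barriers here stand at ωB97M-V/def2-TZVP on geometries from B3LYP-D3(BJ)/def2-SVP in the gas phase; each barrier is counted from the minimum at the reactant end of the path. A frequency calculation at B3LYP-D3(BJ)/def2-SVP gives the zero-point and thermal terms; the temperature is 298.15 K.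

For the first reaction, in kcal/mol: 87.9 in electronic energy, 82.9 with zero-point energy, 82.8 as an enthalpy, 83.5 as a free energy (harmonic, 1 atm), 83.1 as a free energy (low modes after Grimme, 1 M).

From electronic energy to free energy, the second reaction's barrier in kcal/mol reads 87.2 (electronic energy), 83.7 (zero-point energy added), 83.8 (enthalpy), 84.4 (free energy, harmonic, 1 atm), 83.8 (free energy, low modes after Grimme, 1 M).

Both starting molecules are open chains on the board.

From 1 atm to 1 M neither free-energy barrier moves: in each reaction one species becomes one saddle point. What is left of the last step once the standard state is set aside, about -0.5 in the first reaction and about -0.6 kcal/mol in the second, is the low modes' treatment after Grimme.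

The two barriers lie within 1.0 kcal/mol of each other at both ends of the series, in electronic energy and in free energy (low modes after Grimme, 1 M). Zero-point energy gives -1.5, the step to enthalpy -0.2, the step to free energy +0.1 and the last step +0.2 kcal/mol to the first reaction's barrier less the second's: in sum -1.4 kcal/mol, from +0.7 kcal/mol in electronic energy to -0.7 kcal/mol in free energy (low modes after Grimme, 1 M); a plus raises the first reaction's barrier against the second's. Of the four steps zero-point energy moves the gap most; among pairs of this kind (a hydrogen at the changing bonds in one reaction alone; both from one molecule to more than one) drawn as this one is, computed alike, in which one step leads at all, it is that step in 81 of every 100. With zero-point energy the first reaction's barrier changes by -5.0 and the second reaction's by -3.5 kcal/mol: the lower step, by 1.5 kcal/mol, is the first reaction's.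

C8-H8 breaks at the imine carbon, which stands between the nitrogen and C1 in the chain as drawn. Above 2,500 cm-1 the first reaction has seven modes in the reactant and six at the saddle point, the second eight and eight; in both the first count equals the number of bonds to hydrogen atoms; in the first reaction one bond to hydrogen breaks, C8-H8, and one such mode is missing at the saddle point; in the second reaction none breaks and none is missing.

Each drawing divides into its bonds to hydrogen and everything else: of the two zero-point steps the modes above 2,500 cm-1 give -4.3 in the first reaction and -0.1 kcal/mol in the second, 4.2 kcal/mol apart, the lower in the first reaction; all other modes together give -0.7 in the first and -3.4 kcal/mol in the second.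

In our pair, the first reaction carries a hydrogen inside its ring of four reacting atoms, and the second reaction's ring is four carbons: as in 82 of 100 pairs of this kind, the reaction with a hydrogen among the atoms whose bonds form or break has the lower zero-point step; this share is counted over all pairs of the kind, and asks only which zero-point step is the lower.

Stretches of bonds to hydrogen make up the modes above 2,500 cm-1; the first reaction's saddle point has one such stretch fewer than the reactant, that of the bond to hydrogen that breaks, and that stretch's zero-point energy comes off the barrier; the modes above 2,500 cm-1 put 4.2 kcal/mol between the two zero-point steps, and all other modes together take back 2.7 kcal/mol of it.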